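Two new bonds have to be made and one broken in the step `C[C:4](=[C:2](N)N)[CH2:7]C.[CH2:6]=[CH2:9]>>C/[C:4]([C:2](N)(N)[CH2:9][CH3:6])=[CH:7]/C`. C6-H7 forms and C2-C9 forms, while C7-H7 breaks. Along the chain of reacting atoms, C4-C7 rises to a double bond, C2-C4 drops to a single bond and C9-C6 drops to a single bond. In the reactant, C4 is doubly bonded to C2, which carries both amino groups, and singly bonded to C7, which carries H7 and a methyl group. C6 and C9 are the two carbons of ethene. H7 passes from C7 to C6, and C9 attaches to C2. At the saddle point the reacting atoms form a ring of six atoms: C2, C4, C7, H7, C6 and C9. This saddle point and the minima on both sides were optimised at B3LYP-D3(BJ)/def2-SVP, and every other level is a single point on those geometries. How high is the barrier at the level of the geometries, and what do two further levels give for this step? For the energies, what follows is electronic energy at B3LYP-D3(BJ)/def2-SVP in the gas phase wherever nothing else is named, with each barrier counted from the separated molecules. The step has a barrier of 32.0 kcal/mol in electronic energy above the separated molecules at B3LYP-D3(BJ)/def2-SVP in the gas phase. What does a single point with M06-2X/def2-TZVP give? The calculation arrives at a barrier of 39.3 kcal/mol in electronic energy above the separated molecules at M06-2X/def2-TZVP//B3LYP-D3(BJ)/def2-SVP in the gas phase. Going from B3LYP-D3(BJ)/def2-SVP to M06-2X/def2-TZVP//B3LYP-D3(BJ)/def2-SVP, in electronic energy in the gas phase, raises the barrier, counted from the separated molecules, by 7.3 kcal/mol. And the remaining single point? Here the step has a barrier of 40.7 kcal/mol in electronic energy above the separated molecules at ωB97M-V/def2-TZVP//B3LYP-D3(BJ)/def2-SVP in the gas phase. Going from B3LYP-D3(BJ)/def2-SVP to ωB97M-V/def2-TZVP//B3LYP-D3(BJ)/def2-SVP, in electronic energy in the gas phase, raises the barrier, counted from the separated molecules, by 8.7 kcal/mol.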